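`C[C@H:7](C1CC1)/[CH:4]=[CH:1]\[CH:8]=[CH2:2]`

H7-C2 forms and H7-C7 breaks: the hydrogen H7 leaves one end of a five-carbon chain and arrives at the other. In `C[C@H:7](C1CC1)/[CH:4]=[CH:1]\[CH:8]=[CH2:2]` C7 carries H7, a methyl group and a cyclopropyl ring, and it is joined through C4, C1 and C8 to the terminal methylene carbon C2.

What becomes of the carbon chain between the two ends? As drawn in `C/[C:7](C1CC1)=[CH:4]/[CH:1]=[CH:8]\[CH3:2]`, C7-C4 rises to a double bond and C1-C8 rises to a double bond, while C4-C1 drops to a single bond and C8-C2 drops to a single bond. The diene unit is thus moved along the chain by one position, C2 becomes a methyl carbon, and the cyclopropyl ring stays as it was.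

How high is the saddle point of this hydrogen transfer? A convention comes before any energy: the level is B3LYP-D3(BJ)/def2-SVP in the gas phase and the energies are given in electronic energy, unless something else is named; a barrier is counted from the reactant at its lowest located minimum. The optimised structures yield a 34.3 kcal/mol barrier in electronic energy above the reactant at its lowest located minimum at B3LYP-D3(BJ)/def2-SVP in the gas phase.

Where does the product lie against the reactant? For the two sides the result is a reaction energy in electronic energy between the separate, relaxed molecules of the two sides at B3LYP-D3(BJ)/def2-SVP in the gas phase that comes to -3.9 kcal/mol.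

What do other levels make of the same step? The saddle point and both minima were optimised only once, and every further level is a single point on those structures. Taking the hybrid with the dispersion term next, going from B3LYP-D3(BJ)/def2-SVP to PBE0-D3(BJ)/def2-TZVP//B3LYP-D3(BJ)/def2-SVP, in electronic energy in the gas phase, moves the barrier, counted from the reactant at its lowest located minimum, by 0.9 kcal/mol, which counts as about the same. Its single points come to a 33.4 kcal/mol barrier in electronic energy above the reactant at its lowest located minimum at PBE0-D3(BJ)/def2-TZVP//B3LYP-D3(BJ)/def2-SVP in the gas phase.

How does the step look with the next functional in its two basis sets? With the Pople-type set the calculation finds a 36.9 kcal/mol barrier in electronic energy above the reactant at its lowest located minimum at M06-2X/6-311+G(d,p)//B3LYP-D3(BJ)/def2-SVP in the gas phase. Against the starting value, going from B3LYP-D3(BJ)/def2-SVP to M06-2X/6-311+G(d,p)//B3LYP-D3(BJ)/def2-SVP, in electronic energy in the gas phase, raises the barrier, counted from the reactant at its lowest located minimum, by 2.6 kcal/mol. In the other basis set the hydrogen transfer has a 37.6 kcal/mol barrier in electronic energy above the reactant at its lowest located minimum at M06-2X/def2-TZVP//B3LYP-D3(BJ)/def2-SVP in the gas phase, and going from B3LYP-D3(BJ)/def2-SVP to M06-2X/def2-TZVP//B3LYP-D3(BJ)/def2-SVP, in electronic energy in the gas phase, raises the barrier, counted from the reactant at its lowest located minimum, by 3.3 kcal/mol.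

Two range-separated levels remain. For one of them, going from B3LYP-D3(BJ)/def2-SVP to ωB97X-D/def2-SVP//B3LYP-D3(BJ)/def2-SVP, in electronic energy in the gas phase, raises the barrier, counted from the reactant at its lowest located minimum, by 1.9 kcal/mol. For the other, going from B3LYP-D3(BJ)/def2-SVP to ωB97M-V/def2-TZVP//B3LYP-D3(BJ)/def2-SVP, in electronic energy in the gas phase, raises the barrier, counted from the reactant at its lowest located minimum, by 3.8 kcal/mol.

And the energy of reaction at that final level? The product side and the reactant side are separated by a reaction energy in electronic energy between the separate, relaxed molecules of the two sides at ωB97M-V/def2-TZVP//B3LYP-D3(BJ)/def2-SVP in the gas phase that comes to -2.8 kcal/mol.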